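The cyclopropyl member: `CC[C@@:4]1(C2CC2)[CH2:1][C:2](=O)[O:6]1>>CC[C:4](C1CC1)=[CH2:1].O=[C:2]=[O:6]`. The 4-acetylphenyl member: `CC[C@@:4]1(c2ccc(C(C)=O)cc2)[CH2:1][C:2](=O)[O:6]1>>CC[C:4](c1ccc(C(C)=O)cc1)=[CH2:1].O=[C:2]=[O:6]`. The pair shown is made of two reactions of a single class: from left to right as drawn, a loss of carbon dioxide from a beta-lactone ([2+2] cycloreversion to an alkene) each time.

The cyclopropyl member and the 4-acetylphenyl member share the same core: a four-membered ring of C4, C1, C2 and O6, with a carbonyl oxygen on C2, a methylene at C1 and an ethyl group on C4. That single ring compound is all that stands on the left-hand side of each reaction. The right-hand side holds two separate molecules. One is carbon dioxide, built from C2, O6 and the carbonyl oxygen. The other is an alkene, with C1 as its methylene end and C4 as the carbon bearing the substituents.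

The bonds change in the same way in both reactions. C1-C2 and C4-O6 are gone, and the ring is open. C1-C4, a single bond on the left, rises to a double bond on the right. O6-C2, also single on the left, rises to a double bond in carbon dioxide.

The one group that is changed is the second substituent on C4. In the cyclopropyl member it is a three-membered carbon ring, joined to C4 through one of its ring carbons. In the 4-acetylphenyl member it is a benzene ring joined to C4, with an acetyl group at the para position. On both sides of the arrow this group sits directly on C4, an atom whose bonds change: on the left a ring atom bonded to O6, on the right an alkene carbon. The acetyl group of the 4-acetylphenyl member lies further off, across the benzene ring from the bond to C4.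

Reactants and products keep their gas-phase structures, and the solvent model is applied to these in a single-point calculation; a difference of 1.0 kcal/mol or less is too close to call; above that, the lower reaction energy is the more negative or less positive one; neither the kind of energy nor the level changes: each number is an electronic reaction energy at B3LYP-D3(BJ)/def2-SVP; one definition serves both members: right-hand side less left-hand side, taken between the separate, relaxed molecules of the two sides. Taken in the gas phase, the reaction energy is -4.7 kcal/mol in the cyclopropyl member's case and -7.5 kcal/mol in the 4-acetylphenyl member's: the 4-acetylphenyl member is lower in reaction energy by 2.8 kcal/mol. The cyclopropyl member has a reaction energy of -2.0 kcal/mol in a conductor-like polarizable continuum model of acetonitrile, the 4-acetylphenyl member one of -5.0 kcal/mol: the 4-acetylphenyl member is lower in reaction energy by 3.0 kcal/mol. On paper, the 4-acetylphenyl member's reaction forwards and the cyclopropyl member's backwards add up to an exchange, whose energy is the 4-acetylphenyl member's reaction energy less the cyclopropyl member's. Between the gas phase and the conductor-like model of acetonitrile the shifts in reaction energy are +2.7 kcal/mol for the cyclopropyl member, +2.5 kcal/mol for the 4-acetylphenyl member; that takes the difference from -2.8 kcal/mol to -3.0 kcal/mol: a change of 0.2 kcal/mol. For this class the count runs over 196 pairs, which draw on 106 reactions: 0.6 kcal/mol is the median size of a difference's change, 2.7 kcal/mol that of a reaction energy's shift; in eight pairs out of ten the change is 1.0 kcal/mol or less; a lower member is named in the gas phase in 140 pairs; in the conductor-like model of acetonitrile that member stays lower in 120, gives way in none, and the call is too close in 20; this pair was itself counted. Given a further pair from this class, the difference in the gas phase serves as the estimate in the conductor-like model of acetonitrile, to within 1.0 kcal/mol eight times out of ten; the lower member stays the lower in 120 of 140 pairs that can be ranked; one reaction energy alone shifts by 2.7 kcal/mol in the median, at least double the 0.6 kcal/mol of a difference; the accuracy of the continuum model is not what these counts test. Carried over unchanged, this pair's difference would be off by 0.2 kcal/mol, within the 1.0 kcal/mol allowed; the ranking is the same both times: the 4-acetylphenyl member lies lower in the gas phase and in the conductor-like model of acetonitrile.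

How often such an estimate holds was counted on some computed cases of the class; for further cases it may hold less often.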